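I start with what the forecaster had in front of it. It could see the structures, the bonds that change, the level and the medium. It could see no number from the calculation.

Here is the drawing: `[CH:6]#[N+:5][NH-:9].C[C:1]#[C:7]c1ccc(C#N)cc1>>C[c:1]1[nH:9][n:5][cH:6][c:7]1-c1ccc(C#N)cc1`. The step drawn here, read from left to right, is a 1,3-dipolar cycloaddition of a nitrile imine to an alkyne. Partner A is `[CH:6]#[N+:5][NH-:9]`, which bears N5, C6 and N9, and partner B is `C[C:1]#[C:7]c1ccc(C#N)cc1`, which bears C1 and C7.

I read the atoms off one by one. N5 sits in the middle of partner A, with C6 on one side and N9 on the other. N5 bears the positive formal charge and N9 the negative one. C6 carries one hydrogen, and N9 carries one too. In partner B, C1 bears the methyl group and C7 bears the para-cyanophenyl ring. The cyano group stays outside the change. Two bonds form: C6-C7 and N9-C1. The drawn product has a five-membered ring of C1, N9, N5, C6 and C7. That is my map, and I commit to it.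

Now the forecaster's line of thought, in short. The forecaster reasoned that this step would be fast and strongly exothermic, since a new aromatic ring would appear and two pi bonds would be traded for two sigma bonds. It concluded that the transition state should sit early on the path. The forecaster expected both new bonds to be still long at that point. The forecaster expected the internal alkyne to add some cost to the barrier, relative to a terminal alkyne. It expected the electron-poor aryl group to make up part of that cost.

Now I turn to the calculation. I fix the terms: the setting, unless another is named: electronic energy, ωB97M-V/def2-TZVP//B3LYP-D3(BJ)/def2-SVP, the gas phase, with a barrier measured from the complex of the two partners. By bond order is meant the Wiberg bond order in the IAO basis, by charge the IAO charge, at B3LYP-D3(BJ)/def2-SVP.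

Geometry comes next, starting with the carbon-carbon contact. The optimised structure has a C6-C7 distance of 2.33 Å at the transition state. The forecast of 2.20 Å for C6-C7 came out 0.13 Å too short, which counts as a hit. Now the other new bond, the one from nitrogen to carbon. Here the same structure has an N9-C1 distance of 2.37 Å. The forecast of 2.40 Å for N9-C1 came out 0.03 Å too long, which counts as a hit.

I need a yardstick for those distances. For that I take a C6-C7 distance of 1.43 Å at the product end of the path and an N9-C1 distance of 1.36 Å.

Distances alone leave me unsure, so I go to bond orders. The calculation shows a C6-C7 bond order of 0.22 at the transition state and an N9-C1 bond order of 0.21. I also read the bonds that were there already: an N5-N9 bond order of 1.49, a C6-N5 bond order of 2.14 and a C7-C1 bond order of 2.49. I commit to one figure for progress: on average the two forming bonds stand at 17% of their change in bond order. The blind forecast that the transition state would be early holds: this is an early transition state. C6-C7 and N9-C1 are about equally far along at the transition state, with a synchronicity of 0.97 at the transition state. The path runs in one stage.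

Charges next, atom by atom. C6 shows -0.20 e on C6 at the reactant end of the path and -0.13 e on C6 at the transition state. N9 shows -0.42 e on N9 at the reactant end of the path and -0.36 e on N9 at the transition state.

Then I pair the orbitals across the two partners. The gap from the HOMO of partner B to the LUMO of partner A at B3LYP-D3(BJ)/def2-SVP, 6.0 eV, is larger than the gap from the HOMO of partner A to the LUMO of partner B at B3LYP-D3(BJ)/def2-SVP, 4.6 eV.

Energy is the last question. I take the two ends of the path: the calculation gives a -105.3 kcal/mol reaction energy at ωB97M-V/def2-TZVP//B3LYP-D3(BJ)/def2-SVP in the gas phase, in electronic energy, between the minima at the two ends of the path. Then the climb itself, and here I find a 14.5 kcal/mol barrier at ωB97M-V/def2-TZVP//B3LYP-D3(BJ)/def2-SVP in the gas phase, in electronic energy, above the complex of the two partners. The blind forecast of 13.0 kcal/mol for the barrier in electronic energy above the complex of the two partners at ωB97M-V/def2-TZVP//B3LYP-D3(BJ)/def2-SVP in the gas phase came out 1.5 kcal/mol too low, which counts as a hit.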